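`C[Si:5](C)(C)[CH2:8][C:6](C1CC1)=[O:9]>>C[Si:5](C)(C)[O:9][C:6](C1CC1)=[CH2:8]`

`C[Si:5](C)(C)[CH2:8][C:6](C=O)=[O:9]>>C[Si:5](C)(C)[O:9][C:6](C=O)=[CH2:8]`

As drawn, from left to right, either reaction is a 1,3-shift of a silyl group from carbon to oxygen.

Both reactions share a trimethylsilyl group, centred on Si5, that is bonded to the methylene carbon C8. C8 is bonded to the carbonyl carbon C6, which carries the carbonyl oxygen O9. In both reactions Si5-O9 forms and Si5-C8 breaks. C8-C6 rises to a double bond, and C6-O9 drops to a single bond. The two reactions differ in one group, which is bonded to C6. In the cyclopropyl member this group is a three-membered carbon ring, joined through one ring carbon, and the reactant is a cyclopropyl ketone. In the formyl member it is a formyl group, joined through its carbon, and the reactant has two adjacent carbonyl groups. C6 belongs to neither the bond that forms nor the bond that breaks; it stands next to C8 and O9, the atoms at which those bonds change. The varied group therefore sits directly beside the reacting atoms, and none of its own bonds changes as drawn. Each product is a silyl enol ether with a terminal methylene group at C8: the cyclopropyl member's carries the ring on C6, and the formyl member's carries the formyl group there.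

Either member's barrier starts from the reactant at its lowest located minimum; gaps of 1.0 kcal/mol or less are left uncalled; the barriers are given at B3LYP-D3(BJ)/def2-SVP, in the gas phase, all of them; both kinds of energy are computed on one set of geometries, optimised at B3LYP-D3(BJ)/def2-SVP, with the harmonic frequencies from there; the free energies are for 298.15 K, each molecule taken as an ideal gas at 1 atm. In electronic energy the barrier is 34.1 kcal/mol for the cyclopropyl member and 37.1 kcal/mol for the formyl member: the cyclopropyl member has the lower barrier, by 3.0 kcal/mol. For the cyclopropyl member the barrier in free energy is 34.3 kcal/mol, for the formyl member it is 36.7 kcal/mol; the gap is 2.4 kcal/mol, and the lower barrier is the cyclopropyl member's. Going from electronic energy to free energy, the barrier of the cyclopropyl member moves by +0.2 kcal/mol, that of the formyl member by -0.4 kcal/mol; the gap, the formyl member's barrier less the cyclopropyl member's, goes from +3.0 kcal/mol to +2.4 kcal/mol: a move of 0.6 kcal/mol. Taking the counted pairs of the class together, 196 pairs of 185 reactions, the median size of a barrier's move is 0.4 kcal/mol, that of a gap's move 0.5 kcal/mol; 0.9 kcal/mol or less is the move of eight gaps in ten; among the 127 pairs with a called gap in electronic energy the order is the same in free energy for 105, the other way round for none and too close to call for 22; this pair is one of those counted. With a further pair of the class in view, the gap in free energy is usually found within 0.9 kcal/mol of the gap in electronic energy; the barriers themselves move no further in this class: 0.4 kcal/mol in the median against 0.5 kcal/mol; how true the harmonic treatment is lies outside these numbers. This pair's gap moves by 0.6 kcal/mol, within the allowance of 0.9 kcal/mol; the order of the two holds, with the cyclopropyl member the lower in electronic energy as in free energy.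

How often such an estimate holds was counted on some computed cases of the class; for further cases it may hold less often.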